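A: On the left stands `CCO[C:1]1=[C:6](C(=O)OC)[C@@H:4]2CC[C@H:7]1[C:8]2=[O:9]`. Its ketone carbon C8 is the one-atom bridge of a bicyclic skeleton, bonded to the two bridgehead carbons C4 and C7. C4 is bonded to C6, which carries the methyl ester. C7 is bonded to C1, which carries the ethoxy group. C1 and C6 share the double bond, and a chain of two methylene groups also links C4 to C7.

B: So each bridgehead next to the ketone has one alkene carbon as a neighbour, and each alkene carbon bears one substituent. What does the drawing do with them?

A: The whole change is `CCO[C:1]1=[C:6](C(=O)OC)[C@@H:4]2CC[C@H:7]1[C:8]2=[O:9]>>CCO[C:1]1=[CH:7]CC[CH:4]=[C:6]1C(=O)OC.[C-:8]#[O+:9]`. The step drawn here, read from left to right, is a cheletropic loss of carbon monoxide from a cyclic ketone to a diene.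

B: Take me through the bonds.

A: C4-C8 and C7-C8 break, and C8 and O9 end up as carbon monoxide. C4-C6 rises to a double bond, C1-C7 rises to a double bond, C8-O9 rises to a triple bond, and C6-C1 drops to a single bond. What remains is a six-membered ring with the ethoxy group and the ester on neighbouring diene carbons.

B: How high is the climb for this step? From where is it counted? And how far does the answer move with the level of theory?

A: The convention comes first: here the level is ωB97M-V/def2-TZVP//B3LYP-D3(BJ)/def2-SVP in the gas phase, energies are told in electronic energy and a barrier is measured from the reactant at its lowest located minimum, save where something else is named. For this saddle point the calculation has a 40.9 kcal/mol barrier at ωB97M-V/def2-TZVP//B3LYP-D3(BJ)/def2-SVP in the gas phase, in electronic energy, above the reactant at its lowest located minimum.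

B: The reactant end of the path is a minimum of its own. What does a count from that point give?

A: That count comes out as a 39.7 kcal/mol barrier at ωB97M-V/def2-TZVP//B3LYP-D3(BJ)/def2-SVP in the gas phase, in electronic energy, above the minimum at the reactant end of the path.

B: Now keep the structures and change the level.

A: Level after level on the same structures (the saddle point and the minima on both sides, from B3LYP-D3(BJ)/def2-SVP), the barrier in electronic energy above the reactant at its lowest located minimum in the gas phase reads 38.7 kcal/mol at B3LYP-D3(BJ)/def2-SVP, 36.9 kcal/mol at B3LYP-D3(BJ)/6-31G(d), 35.2 kcal/mol at B3LYP-D3(BJ)/def2-TZVP, 46.4 kcal/mol at ωB97X-D/def2-SVP and 40.9 kcal/mol at ωB97M-V/def2-TZVP.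

B: And how does each one compare with the level that supplied the geometries?

A: Taking them in turn, set against B3LYP-D3(BJ)/def2-SVP, B3LYP-D3(BJ)/6-31G(d)//B3LYP-D3(BJ)/def2-SVP lowers the barrier, counted from the reactant at its lowest located minimum, by 1.8 kcal/mol; both barriers are in electronic energy in the gas phase. Next, set against B3LYP-D3(BJ)/def2-SVP, B3LYP-D3(BJ)/def2-TZVP//B3LYP-D3(BJ)/def2-SVP lowers the barrier, counted from the reactant at its lowest located minimum, by 3.5 kcal/mol; both barriers are in electronic energy in the gas phase. And for the third, set against B3LYP-D3(BJ)/def2-SVP, ωB97X-D/def2-SVP//B3LYP-D3(BJ)/def2-SVP raises the barrier, counted from the reactant at its lowest located minimum, by 7.7 kcal/mol; both barriers are in electronic energy in the gas phase.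

B: Where does the step lead?

A: The calculation has a reaction energy of 7.6 kcal/mol at ωB97M-V/def2-TZVP//B3LYP-D3(BJ)/def2-SVP in the gas phase, in electronic energy, between the minima at the two ends of the path.

B: The geometry's level has a reaction energy of 10.2 kcal/mol at B3LYP-D3(BJ)/def2-SVP in the gas phase, in electronic energy, between the minima at the two ends of the path.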